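Read as drawn, `O=[C:6]=[CH:9]F.Fc1cc(F)cc([CH:2]=[O:8])c1>>O=[C:6]1[C@H:9](F)[C@H:2](c2cc(F)cc(F)c2)[O:8]1` places a fluorine on one reacting carbon and a difluorinated phenyl ring on the other. The step drawn here, read from left to right, is a [2+2] cycloaddition of a ketene with a carbonyl compound to a beta-lactone.

The ketene `O=[C:6]=[CH:9]F` has C6 as its central carbon. C6 is doubly bonded to an unlabelled terminal oxygen and doubly bonded to C9, and it carries no further substituent. C9 is the terminal carbon of the ketene, and it bears one fluorine and one hydrogen. The aldehyde `Fc1cc(F)cc([CH:2]=[O:8])c1` has C2 as its carbonyl carbon. C2 is doubly bonded to O8, and it bears one hydrogen and the phenyl ring. O8 carries no further group. The ring has two fluorines, each meta to the ring carbon that bears C2, and both ortho positions hold hydrogen. The fluorine on C9 thus stands directly on a reacting atom, while the two fluorines of the ring stand on atoms outside the reacting set.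

Two bonds form in this step. C9-C2 joins the terminal carbon of the ketene to the carbonyl carbon of the aldehyde, and C6-O8 joins the central carbon of the ketene to the carbonyl oxygen. Each new bond links one atom of the ketene to one atom of the carbonyl group, so C6, C9, C2 and O8 all end up in one ring. In the same step, C9-C6 drops to a single bond and C2-O8 drops to a single bond. Neither molecule loses an atom.

The product `O=[C:6]1[C@H:9](F)[C@H:2](c2cc(F)cc(F)c2)[O:8]1` holds a four-membered ring of three carbons and one oxygen. In it, C6 is bonded to C9 and O8, and C2 is bonded to C9 and O8. C6 keeps its unlabelled oxygen as a carbonyl group, which makes the ring a lactone. C9 still bears its fluorine and its hydrogen, and C2 still bears its hydrogen and the difluorinated phenyl ring. C9 and C2 are stereocentres in the product, each drawn with a defined configuration. The drawing fixes which atoms are joined at each end of the step, and it carries no information on the extent of C9-C2 or C6-O8 at any point of the path between those ends.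

Counted from the complex of the two partners, the energies are electronic, at B3LYP-D3(BJ)/def2-SVP in the gas phase; how far a bond has come is measured by the share made of its change in Wiberg bond order from end to end of the path. The step has a barrier of 15.0 kcal/mol and a reaction energy of -33.0 kcal/mol. At the saddle point C9-C2 measures 2.45 Å (bond order 0.21) and C6-O8 measures 1.80 Å (bond order 0.41). At the saddle point the two forming bonds have come 31% of their way on the mean; its class, 342 steps computed alike, has a median of 34%, with eight of ten from 29% to 41%: this step lies inside that span. Of these steps the half with a reaction energy of -30.7 kcal/mol or under has its saddle points at a median of 32%, the other half at 36%: 4 points apart, the more downhill half the less far along, but step by step the tie is weak (a correlation of +0.33 between reaction energy and progress; under +0.50): in this class the two halves do not part clearly; this step is of the more downhill half. Three classes computed alike, in the order of their median reaction energies, each with that median and with the median of how far the bonds have come at its saddle points: 166 steps of the kind a 1,3-dipolar cycloaddition of a nitrile ylide to an alkene: -61.9 kcal/mol, 23%; this step's own class, 342 steps: -30.7 kcal/mol, 34%; 508 steps of the kind a [1,5]-sigmatropic hydrogen shift: -3.4 kcal/mol, 49%. In this step's class the bonds have come within 7 points of the class's median in eight of ten or more of the steps: so much to allow for on a next step of the class. At the more reliable ωB97M-V/def2-TZVP the median reaction energy for the 1,3-dipolar cycloaddition of a nitrile ylide to an alkene would be about -70 kcal/mol in place of -61.9 kcal/mol.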